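The forecaster could see the structures, the list of bonds that change, the level, the medium and what was asked. It could see no number of the calculation.

The reaction as drawn is `Clc1ccccc1[C:10]1=[C:3](Cl)[C:4](=[O:2])[C:1](=[O:5])[O:7]1>>[O+:5]#[C-:1].Clc1ccccc1[C:10](=[O:7])[C:3](Cl)=[C:4]=[O:2]`. As drawn, from left to right, this step is a loss of carbon monoxide from a furan-2,3-dione to an alpha-oxoketene.

What do the structures offer? The drawn reactant holds a five-membered ring. Going round it, O7 links C10 to C1, C1 bears O5, C4 bears O2, C3 bears a chlorine, and C10 bears the chlorophenyl group. C1 and C4 are neighbouring carbonyl carbons. Two bonds break, O7-C1 and C1-C4, and C1 leaves with O5 as carbon monoxide. C1-O5 rises to a triple bond, and in the open chain that stays behind, O7-C10 rises to a double bond, C3-C10 drops to a single bond, and C4-C3 rises to a double bond. C4 ends as the ketene carbon, and C10 ends as a ketone carbon beside the chlorophenyl group.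

How high should the barrier be? The forecaster argued that the two adjacent carbonyls should weaken C1-C4. It reasoned that the ring would have little stabilization to lose. The forecaster thought that the product side would gain a conjugated ketene and a very stable diatomic molecule. From these points the forecaster inferred a figure for the barrier.

How long should the two breaking bonds be at the transition state? The forecaster reasoned that C1-C4 would be the weaker bond because it joins two carbonyl carbons. It argued that cleaving this bond would let C4 become a ketene carbon stabilized by the chlorine and the aryl ketone. The forecaster thought that O7-C1 would keep part of its ester-type conjugation. It expected C1-C4 to be stretched beyond a normal single bond and O7-C1 to be lengthened only moderately.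

Where should the transition state lie on the path? The forecaster assumed a roughly thermoneutral step, with one bond far along and the other only partly broken. It concluded that the transition state should sit midway between reactant and product, a central one.

Now the energy of the climb. Unless something else is named, an energy here is an electronic energy at ωB97M-V/def2-TZVP on geometries from B3LYP-D3(BJ)/def2-SVP in the gas phase, and a barrier is counted from the minimum at the reactant end of the path. The calculation finds a barrier of 30.3 kcal/mol in electronic energy above the minimum at the reactant end of the path at ωB97M-V/def2-TZVP//B3LYP-D3(BJ)/def2-SVP in the gas phase. The blind forecast of 31.0 kcal/mol for the barrier in electronic energy above the minimum at the reactant end of the path at ωB97M-V/def2-TZVP//B3LYP-D3(BJ)/def2-SVP in the gas phase was 0.7 kcal/mol too high, which counts as a hit.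

What kind of path lies under that barrier? The optimised transition state has a single imaginary frequency of 193i cm-1. The path runs in one stage. O7-C1 makes up 35% of the stretching of the two breaking bonds in the imaginary mode, and C1-C4 makes up 65% of the stretching of the two breaking bonds in the imaginary mode.

What of the carbon-oxygen bond? The calculation places O7-C1 at 1.39 Å at the reactant end of the path, and the optimised structure has O7-C1 at 2.15 Å at the transition state. The forecast of 1.75 Å for O7-C1 was 0.40 Å too short.

And the carbon-carbon bond? Here the computed geometries have C1-C4 at 1.55 Å at the reactant end of the path and C1-C4 at 2.12 Å at the transition state. The forecast of 2.05 Å for C1-C4 was 0.07 Å too short, which counts as a hit.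

Where do the charges stand on the atoms of the breaking bonds? By bond order is meant the Wiberg bond order in the IAO basis, by charge the IAO charge, at B3LYP-D3(BJ)/def2-SVP. The ring carbon that leaves has C1 with a charge of 0.47 e at the reactant end of the path, and then C1 with a charge of 0.27 e at the transition state. Its carbon neighbour has C4 with a charge of 0.29 e at the reactant end of the path, and then C4 with a charge of 0.42 e at the transition state. The ring oxygen has O7 with a charge of -0.31 e at the reactant end of the path, and then O7 with a charge of -0.40 e at the transition state.

How far has each bond come at the transition state? The two breaking bonds stand at O7-C1 with a bond order of 0.20 and C1-C4 with a bond order of 0.32. The bonds of the chain stand at O7-C10 with a bond order of 1.63, C4-C3 with a bond order of 1.42 and C3-C10 with a bond order of 1.16. O7-C1 has made 80% of its change in bond order, and C1-C4 has made 63% of its change in bond order. The two breaking bonds have made 72% of their change in bond order on average. The blind forecast that the transition state would be central does not hold: this is a late transition state.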